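`C/[C:5](=[N:1]\C1CC1)[N-:8][N+:7]#[C:9]c1c(F)c(F)c(F)c(F)c1F`

A: The bond to be made is C9-N1, and as drawn no bond has to be broken: `C/[C:5](=[N:1]\C1CC1)[N-:8][N+:7]#[C:9]c1c(F)c(F)c(F)c(F)c1F>>C[c:5]1[n:1](C2CC2)[c:9](-c2c(F)c(F)c(F)c(F)c2F)[n:7][n:8]1`.

B: What else changes in the drawing?

A: C5-N1 drops to a single bond and N8-C5 rises to a double bond. C9-N7, drawn as a triple bond in the reactant, is a ring bond in the product.

B: And the groups?

A: N1 carries the cyclopropyl group, C5 the methyl group and C9 the pentafluorophenyl group. The product ring holds five atoms: C5, N1, C9, N7 and N8.

A: The step drawn here, read from left to right, is a ring closure of an N-imidoyl nitrile imine to a 4H-1,2,4-triazole.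

B: Where were the structures optimised?

A: The saddle point and the minima on both sides were optimised at B3LYP-D3(BJ)/def2-SVP, and each other level is a single point on those geometries.

B: Then two questions are open. How high is the barrier at each level, and how far do the levels differ from the level of the geometry?

A: The setting, unless another is named: electronic energy, B3LYP-D3(BJ)/def2-SVP, the gas phase, with a barrier measured from the reactant at its lowest located minimum. The calculation gives the step a 4.7 kcal/mol barrier at B3LYP-D3(BJ)/def2-SVP in the gas phase, in electronic energy, above the reactant at its lowest located minimum.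

B: And with the dispersion term removed?

A: Then the step has a 6.6 kcal/mol barrier at B3LYP/def2-SVP//B3LYP-D3(BJ)/def2-SVP in the gas phase, in electronic energy, above the reactant at its lowest located minimum.

B: What about another basis set?

A: One alternative brings a 3.0 kcal/mol barrier at B3LYP-D3(BJ)/6-31G(d)//B3LYP-D3(BJ)/def2-SVP in the gas phase, in electronic energy, above the reactant at its lowest located minimum. A second brings a 4.5 kcal/mol barrier at B3LYP-D3(BJ)/def2-TZVP//B3LYP-D3(BJ)/def2-SVP in the gas phase, in electronic energy, above the reactant at its lowest located minimum.

B: And two further functionals, on the original basis set?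

A: Computed with the first, the step has a 5.2 kcal/mol barrier at PBE0-D3(BJ)/def2-SVP//B3LYP-D3(BJ)/def2-SVP in the gas phase, in electronic energy, above the reactant at its lowest located minimum. The second yields a 4.7 kcal/mol barrier at ωB97X-D/def2-SVP//B3LYP-D3(BJ)/def2-SVP in the gas phase, in electronic energy, above the reactant at its lowest located minimum.

B: Now the reaction energies, level by level, in the same sequence.

A: The sequence opens with a reaction energy of -55.0 kcal/mol at B3LYP-D3(BJ)/def2-SVP in the gas phase, in electronic energy, between the reactant and the product, each at its lowest located minimum. Next stands a reaction energy of -50.4 kcal/mol at B3LYP/def2-SVP//B3LYP-D3(BJ)/def2-SVP in the gas phase, in electronic energy, between the reactant and the product, each at its lowest located minimum. Then comes a reaction energy of -58.1 kcal/mol at B3LYP-D3(BJ)/6-31G(d)//B3LYP-D3(BJ)/def2-SVP in the gas phase, in electronic energy, between the reactant and the product, each at its lowest located minimum. The following entry is a reaction energy of -54.2 kcal/mol at B3LYP-D3(BJ)/def2-TZVP//B3LYP-D3(BJ)/def2-SVP in the gas phase, in electronic energy, between the reactant and the product, each at its lowest located minimum. After it comes a reaction energy of -60.7 kcal/mol at PBE0-D3(BJ)/def2-SVP//B3LYP-D3(BJ)/def2-SVP in the gas phase, in electronic energy, between the reactant and the product, each at its lowest located minimum. The sequence closes with a reaction energy of -64.9 kcal/mol at ωB97X-D/def2-SVP//B3LYP-D3(BJ)/def2-SVP in the gas phase, in electronic energy, between the reactant and the product, each at its lowest located minimum.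

B: Back to the barrier. What does the dispersion term do?

A: At B3LYP-D3(BJ)/def2-SVP, in electronic energy, the D3(BJ) dispersion term lowers the barrier, counted from the reactant at its lowest located minimum, by 1.9 kcal/mol.

B: And the two alternative basis sets, each against the level of the geometry?

A: For the first of them, set against B3LYP-D3(BJ)/def2-SVP, B3LYP-D3(BJ)/6-31G(d)//B3LYP-D3(BJ)/def2-SVP lowers the barrier, counted from the reactant at its lowest located minimum, by 1.7 kcal/mol; both barriers are in electronic energy in the gas phase. For the second, set against B3LYP-D3(BJ)/def2-SVP, B3LYP-D3(BJ)/def2-TZVP//B3LYP-D3(BJ)/def2-SVP moves the barrier, counted from the reactant at its lowest located minimum, by 0.2 kcal/mol: the two values count as about the same; both barriers are in electronic energy in the gas phase.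

B: And the two further functionals?

A: For the first of them, set against B3LYP-D3(BJ)/def2-SVP, PBE0-D3(BJ)/def2-SVP//B3LYP-D3(BJ)/def2-SVP moves the barrier, counted from the reactant at its lowest located minimum, by 0.5 kcal/mol: the two values count as about the same; both barriers are in electronic energy in the gas phase. For the second, set against B3LYP-D3(BJ)/def2-SVP, ωB97X-D/def2-SVP//B3LYP-D3(BJ)/def2-SVP moves the barrier, counted from the reactant at its lowest located minimum, by 0.0 kcal/mol: the two values count as about the same; both barriers are in electronic energy in the gas phase. Outside that comparison, ωB97M-V/def2-TZVP, which benchmarks usually find more accurate, gives this step a reaction energy of -66.1 kcal/mol on the same geometries.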